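`O=[c:3]1[o:8][n:5][c:9](-[c:7]2ccc(-c3ccccc3)nc2)[o:4]1>>O=[C:3]=[O:8].c1ccc(-c2cc[c:7]([N:5]=[C:9]=[O:4])cn2)cc1`

`CC(C)(C)Oc1cc[c:7](-[c:9]2[n:5][o:8][c:3](=O)[o:4]2)cn1>>CC(C)(C)Oc1cc[c:7]([N:5]=[C:9]=[O:4])cn1.O=[C:3]=[O:8]`

The pair shown is made of two reactions of a single class: from left to right as drawn, a loss of carbon dioxide from a dioxazolone to an isocyanate (the Lossen type) each time.

Common to the phenyl member and the tert-butoxy member is a five-membered ring of two carbons, two oxygens and one nitrogen, and one of its carbons bears an exocyclic oxygen through a double bond. Each left-hand side is a single molecule. In it, C3 is the carbon with the exocyclic oxygen, bonded within the ring to O8 and O4; N5 links O8 to C9, and C9 is joined to C7 of a pyridine ring. Each right-hand side is two molecules: carbon dioxide, built from C3, O8 and the exocyclic oxygen, and an isocyanate, in which the chain of N5, C9 and O4 stands on C7. The right-hand side has one new bond: C7-N5 forms. Three bonds are gone: C7-C9 breaks, N5-O8 breaks and C3-O4 breaks. As drawn, O8-C3 rises to a double bond, and so does C9-O4. The one group changed is the substituent on the pyridine ring: a phenyl group in the phenyl member, and a tert-butoxy group, joined through its oxygen, in the tert-butoxy member. On each side it stands on the ring carbon opposite C7, next to the ring nitrogen, with two ring atoms between it and C7 along either way round the ring.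

For both members the reaction energy is taken between the separate, relaxed molecules of the two sides, right-hand side less left-hand side; structures are not part of the comparison: reactants and products are those of B3LYP-D3(BJ)/def2-SVP, and so are the harmonic frequencies; two reaction energies within 1.0 kcal/mol of each other are too close to call; otherwise the more negative one is named as the lower; what is compared throughout is the reaction energy at B3LYP-D3(BJ)/def2-SVP in the gas phase; free energy is meant at 298.15 K, with each molecule as an ideal gas at 1 atm; two product molecules have more free motion than the one reactant had, and only the free energy counts that gain of entropy.

For the reaction energy in electronic energy the calculation returns -41.3 kcal/mol for the phenyl member and -39.3 kcal/mol for the tert-butoxy member: a difference of 2.0 kcal/mol, and the phenyl member lies lower.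

In free energy, -55.9 kcal/mol is computed as the reaction energy of the phenyl member, -53.5 kcal/mol as that of the tert-butoxy member: the phenyl member is lower in reaction energy by 2.4 kcal/mol.

The difference, the tert-butoxy member's reaction energy less the phenyl member's, is what a formal exchange would cost or give: the tert-butoxy member's reaction forwards together with the phenyl member's backwards.

The shifts from electronic energy to free energy are -14.6 kcal/mol (the phenyl member) and -14.2 kcal/mol (the tert-butoxy member): the difference goes from +2.0 kcal/mol to +2.4 kcal/mol, a change of 0.4 kcal/mol.

In this class, where 269 pairs of 190 reactions are counted, this change of the kind of energy shifts a reaction energy by 14.1 kcal/mol and the difference within a pair by 0.3 kcal/mol, median sizes; in eight pairs out of ten the difference changes by at most 0.6 kcal/mol; for the 104 pairs that can be ranked in electronic energy, the ranking in free energy is the same in 93, reversed in none and too close to call in 11; that count includes this pair.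

In the case of one more pair from this class, estimate the difference in free energy by the one in electronic energy; eight times out of ten the two lie within 0.6 kcal/mol; of the 104 ranked pairs the ranking survives in 93; for a single reaction energy the median shift is 14.1 kcal/mol, two times the difference's 0.3 kcal/mol or more; the accuracy of the harmonic treatment is not what these counts test.

Held against that rule, this pair's difference changes by 0.4 kcal/mol, within the rule's 0.6 kcal/mol; in electronic energy as in free energy, the lower reaction energy belongs to the phenyl member.

How often such an estimate holds was counted on some computed cases of the class; for further cases it may hold less often.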